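`N#C/[CH:6]=[CH:7]/[CH:1]=[CH2:3].C1CC1[CH:8]=[O:2]>>N#C[C@@H:6]1[CH:7]=[CH:1][CH2:3][O:2][C@@H:8]1C1CC1`

`[CH2:6]=[CH:7][CH:1]=[CH2:3].C1CC1[CH:8]=[O:2]>>C1CC1[C@@H:8]1[CH2:6][CH:7]=[CH:1][CH2:3][O:2]1`

The two reactions shown share their class: either one, taken from left to right as drawn, is a hetero-Diels-Alder reaction of a diene with a heterodienophile.

Same in both reactions: the left-hand side holds two separate molecules, the aldehyde with the cyclopropyl group on C8 and its double bond C8-O2, and a diene with the carbon chain C6, C7, C1, C3 and its double bonds C6-C7 and C1-C3. The right-hand side of each is one molecule, a six-membered ring of C6, C7, C1, C3, O2 and C8. For both members, then: C6-C8 forms, and C3-O2 forms, and these two new bonds join the partners. C8-O2 drops to a single bond. C6-C7 drops to a single bond, C1-C3 drops to a single bond, and C7-C1 rises to a double bond, the one double bond of the ring. One group is changed: the cyano member has a cyano group on C6, and the hydrogen member has a hydrogen there, which makes C6 a methylene end in its diene. On the left-hand side the group stands on the diene's end carbon; on the right-hand side it stands on the ring carbon bonded to C8. On both sides it sits on an atom whose bonds change.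

Which member has the lower, that is the more negative, reaction energy is said only for differences above 1.0 kcal/mol; what is compared throughout is the electronic reaction energy at B3LYP-D3(BJ)/def2-SVP; either member's reaction energy is a difference between the separate, relaxed molecules of the two sides: right-hand side less left-hand side; the structures of reactants and products were optimised once, in the gas phase, and both media use them.

For the reaction energy in the gas phase the calculation returns -17.9 kcal/mol for the cyano member and -22.6 kcal/mol for the hydrogen member; the hydrogen member's reaction energy is the lower of the two, by 4.7 kcal/mol.

The cyano member has a reaction energy of -16.1 kcal/mol in a conductor-like polarizable continuum model of acetonitrile, the hydrogen member one of -20.5 kcal/mol, so that the hydrogen member lies 4.4 kcal/mol lower.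

On paper, the hydrogen member's reaction forwards and the cyano member's backwards add up to an exchange, whose energy is the hydrogen member's reaction energy less the cyano member's.

On going from the gas phase to the conductor-like model of acetonitrile the reaction energy of the cyano member shifts by +1.8 kcal/mol, the one of the hydrogen member by +2.1 kcal/mol; that takes the difference from -4.7 kcal/mol to -4.4 kcal/mol: a change of 0.3 kcal/mol.

Within the class (479 counted pairs from 470 reactions), a reaction energy shifts by 2.1 kcal/mol in the median, a difference by 0.6 kcal/mol (sizes only); eight in ten differences change by 1.3 kcal/mol at most; a lower member can be named in the gas phase in 337 pairs: in the conductor-like model of acetonitrile the same member is lower in 318, the other in 1, and the call is too close in 18; that count includes this pair.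

Given a further pair from this class, the difference in the gas phase is kept as the estimate in the conductor-like model of acetonitrile, with 1.3 kcal/mol either way covering eight cases out of ten; the lower member stays the lower in 318 of 337 pairs that can be ranked; for a single reaction energy the median shift is 2.1 kcal/mol, two times the difference's 0.6 kcal/mol or more; whether the continuum model is right in itself, these counts do not say.

For this pair the rule is off by 0.3 kcal/mol, a miss within the 1.3 kcal/mol that covers eight pairs in ten; the ranking is the same both times: the hydrogen member lies lower in the gas phase and in the conductor-like model of acetonitrile.

How often such an estimate holds was counted on some computed cases of the class; for further cases it may hold less often.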